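`CC(=O)[N-:9][N+:7](C)=[CH2:4].CCOC[C:2]#[CH:8]>>CCOC[C:2]1=[CH:8][N:9](C(C)=O)[N:7](C)[CH2:4]1`

`CC(=O)[N-:9][N+:7](C)=[CH2:4].FC(F)(F)C[C:2]#[CH:8]>>CC(=O)[N:9]1[N:7](C)[CH2:4][C:2](CC(F)(F)F)=[CH:8]1`

Read from left to right, both reactions drawn here are of one class: each is a 1,3-dipolar cycloaddition of an azomethine imine to an alkyne.

One swap separates the two: the alkyne of the ethoxy member carries an ethoxy group where the alkyne of the trifluoromethyl member carries a trifluoromethyl group. Everything else in the drawings is identical. The azomethine imine is the same molecule in both: N7 has a positive formal charge, a methyl group and a double bond to the methylene carbon C4, while N9, bonded to N7, has a negative formal charge and an acetyl group. The alkyne is terminal, with C8 as the end carbon holding a hydrogen and C2 as the inner one. C2 carries a methylene carbon, and the changed group hangs on that methylene. That puts the group further off: one carbon removed from C2, on no atom that gains a bond and next to none. Two bonds form, the same pair in both members: C4-C2 and N9-C8. No bond breaks as drawn. C4-N7 drops to a single bond and C2-C8 drops to a double bond. Each product is a five-membered ring with two neighbouring nitrogens and one carbon-carbon double bond. The formal charges of N7 and N9 are gone, and the methylene with its ethoxy or trifluoromethyl group stands on C2, outside the ring.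

Two barriers that lie 1.0 kcal/mol or less apart count as too close to call; the two barriers have the same kind of zero: the separated molecules; the numbers compared are electronic energies in the gas phase; both levels use one set of geometries, optimised at B3LYP-D3(BJ)/def2-SVP.

At B3LYP-D3(BJ)/def2-SVP the barrier is 7.9 kcal/mol for the ethoxy member and 6.6 kcal/mol for the trifluoromethyl member; between the two lies a gap of 1.3 kcal/mol, the trifluoromethyl member being the lower.

For the ethoxy member the barrier at ωB97M-V/def2-TZVP is 13.1 kcal/mol, for the trifluoromethyl member it is 12.5 kcal/mol: 0.6 kcal/mol apart, and so too close to call.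

The ethoxy member's barrier moves by +5.2 kcal/mol from B3LYP-D3(BJ)/def2-SVP to ωB97M-V/def2-TZVP, the trifluoromethyl member's by +5.9 kcal/mol; the gap between the two, counted as the trifluoromethyl member's barrier less the ethoxy member's, changes from -1.3 kcal/mol to -0.6 kcal/mol, by 0.7 kcal/mol.

Taking the counted pairs of the class together, 150 pairs of 171 reactions, the sizes of the moves have these medians: 5.2 kcal/mol for a barrier, 0.3 kcal/mol for a gap; for eight of ten gaps the move is 0.8 kcal/mol or less; of the 104 pairs whose gap is called at B3LYP-D3(BJ)/def2-SVP, the order at ωB97M-V/def2-TZVP is the same in 97, the reverse in none and too close to call in 7; this pair is one of those counted.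

With a further pair of the class in view, the gap at B3LYP-D3(BJ)/def2-SVP stands for the gap at ωB97M-V/def2-TZVP, give or take 0.8 kcal/mol in eight cases of ten; a single barrier is another matter: its median move, 5.2 kcal/mol, is at least twice the gap's, 0.3 kcal/mol; how true either level is lies outside these numbers.

The gap of this pair moves by 0.7 kcal/mol, which lies within the 0.8 kcal/mol that covers eight cases of ten; the pair's order, called at B3LYP-D3(BJ)/def2-SVP, comes too close to call at ωB97M-V/def2-TZVP.

How often such an estimate holds was counted on some computed cases of the class; for further cases it may hold less often.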